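`COc1ccc[n:8][c:9]1[N:1]=[N+:2]=[N-:3]>>COc1ccc[n:8]2[c:9]1[n:1][n:2][n:3]2`
`C[Si](C)(C)Cc1ccc[n:8][c:9]1[N:1]=[N+:2]=[N-:3]>>C[Si](C)(C)Cc1ccc[n:8]2[c:9]1[n:1][n:2][n:3]2`

As drawn, from left to right, either reaction is an azide-tetrazole ring closure.

Single change between the two structures: the group on the pyridine carbon next to C9. In the methoxy member that carbon bears a methyl linked through oxygen, in the (trimethylsilyl)methyl member a methylene carrying a silicon with three methyls. Everything else is identical. Each reactant is a pyridine with an azide chain on C9, and C9 is bonded directly to the ring nitrogen N8. The chain runs N1, N2, N3, with N1 on C9 and N3 as the free terminal nitrogen. Formal charges as drawn: plus on N2, minus on N3. The reacting atoms are the same in both members: the new N8-N3 bond forms and closes a ring. No bond is drawn as breaking. C9-N1 gains double-bond character. The changed group sits on neither end of the new bond: its ring carbon carries no label, is next to C9, and is two bonds away from N8. Each product is a bicycle: a five-membered tetrazole ring fused to a six-membered ring. The tetrazole ring holds N8, C9, N1, N2 and N3, and N8 and C9 are shared by both rings. The changed group is still on its carbon next to C9.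

The numbers compared are electronic energies at B3LYP-D3(BJ)/def2-SVP; gaps of 1.0 kcal/mol or less are left uncalled; both media use one set of geometries, optimised in the gas phase; either member's barrier starts from the reactant at its lowest located minimum.

In the gas phase, the methoxy member has a barrier of 20.0 kcal/mol and the (trimethylsilyl)methyl member one of 20.0 kcal/mol; to the tenth there is no gap: too close to call.

The barriers in a conductor-like polarizable continuum model of acetonitrile are 21.7 kcal/mol for the methoxy member and 19.6 kcal/mol for the (trimethylsilyl)methyl member; between the two lies a gap of 2.1 kcal/mol, the (trimethylsilyl)methyl member being the lower.

The methoxy member's barrier moves by +1.7 kcal/mol from the gas phase to the conductor-like model of acetonitrile, the (trimethylsilyl)methyl member's by -0.4 kcal/mol; taken as the (trimethylsilyl)methyl member's barrier less the methoxy member's, the gap is 0.0 kcal/mol in the gas phase and -2.1 kcal/mol in the conductor-like model of acetonitrile, a move of 2.1 kcal/mol.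

With 424 pairs of 368 reactions of this class counted, a barrier's move has a median size of 1.0 kcal/mol, a gap's move one of 0.3 kcal/mol, and eight of ten gaps move by no more than 0.5 kcal/mol; the order that is called in the gas phase, in 82 pairs, stands in the conductor-like model of acetonitrile in 59, is turned round in none and is too close to call in 23; this pair is one of those counted.

Where a further pair of the class comes in, the gap in the gas phase carries over to the conductor-like model of acetonitrile as it is, within 0.5 kcal/mol in eight cases of ten; a barrier by itself moves by 1.0 kcal/mol in the median, at least twice as far as a gap (0.3 kcal/mol); the 0.5 kcal/mol comes from the spread of the gaps' moves and says nothing of the error of the continuum model.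

With 2.1 kcal/mol, the move of this pair's gap lies beyond the allowance of 0.5 kcal/mol; and an order that cannot be called in the gas phase is called in the conductor-like model of acetonitrile: the lower barrier is the (trimethylsilyl)methyl member's.

How often such an estimate holds was counted on some computed cases of the class; for further cases it may hold less often.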